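The question: which bonds change in the step `C=[CH2:8].[H]/N=[C:6](/C)[OH:3]>>[H]/N=[C:6](/C)[CH:8]=C.[OH2:3]`, and how high is its barrier? As drawn, C6 carries a methyl group, a doubly bonded imine nitrogen with one hydrogen, and a hydroxyl group through O3, while C8 is a carbon of ethene, doubly bonded to a methylene end and bearing H8 and one further hydrogen. In this step a carbon-carbon bond forms, a hydrogen-oxygen bond forms, a carbon-hydrogen bond breaks and a carbon-oxygen bond breaks; the steps of its class, steps that start from two molecules, taken from a public data set and computed anew, all share this pattern of bonds between the same elements. Membership goes by the changing bonds and by which of them share an atom, not by what else the molecules bear; the largest member has 10 non-hydrogen atoms. The molecule `C=[CH2:8]` is ethene, and `[H]/N=[C:6](/C)[OH:3]` is acetimidic acid; neither bears a formal charge. C8-H8 breaks and O3-H8 forms, which hands H8 from carbon to oxygen. C6-O3 breaks and C6-C8 forms, which gives C6 a carbon partner in place of oxygen. At the saddle point, C6, C8, H8 and O3 form a ring of four atoms. The product `[H]/N=[C:6](/C)[CH:8]=C` has C6-C8 as its new bond: C6 now bears a vinyl group, attached through C8, and C8 bears C6 where H8 stood. The second product, `[OH2:3]`, is water, in which O3 now bears the former H8 beside its own hydrogen. B3LYP-D3(BJ)/def2-SVP, gas phase, for energies, geometries and harmonic frequencies alike; in this class two molecules meet at the saddle point, and both barriers count from the separated molecules. Vibrations keep half a quantum each even at absolute zero: the zero-point energy; its change on the way to the saddle point goes into the barrier. The electronic barrier of this step, 75.7 kcal/mol, becomes 72.7 kcal/mol with zero-point energy: the correction amounts to -3.0 kcal/mol. 71 of this class's steps give a median correction of -3.0 kcal/mol; their middle four fifths span -4.0 kcal/mol to -2.1 kcal/mol; the step told here lies inside that range. A margin of 1.0 kcal/mol around the electronic barrier less 3.0 kcal/mol took in at least four in five of these steps: keep it for a further step. Here: 75.7 kcal/mol less 3.0 kcal/mol leaves 72.7 kcal/mol, against 72.7 kcal/mol computed: 0.0 kcal/mol apart, inside the margin.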